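Begin at the reactant end of the path, before any bond has started to change. Read the step with its labels: `CC(=O)[C:3]1=[CH:11][C@:6]2(Cl)[C:4](=O)[O:10][C@H:2]1[CH:9]=[CH:1]2>>O=[C:4]=[O:10].CC(=O)[c:3]1[cH:2][cH:9][cH:1][c:6](Cl)[cH:11]1`. As drawn, from left to right, this step is a retro-Diels-Alder loss of carbon dioxide from the bicyclic adduct of a 2-pyrone and an alkyne.

What do you have at this end? One molecule, a bicyclic lactone. Find its two bridgehead carbons, C6 and C2. Three bridges of two atoms each run between them: C11 and C3, joined by a double bond; C1 and C9, joined by a double bond; and the lactone link of C4 and O10. C4 is the carbonyl carbon of that link and is bonded to C6, while O10 is the ring oxygen and is bonded to C2. Trace the carbons alone and you get a ring of six, running C6, C11, C3, C2, C9, C1, with both carbon-carbon double bonds inside it.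

What sits on these atoms? C6 carries a chlorine atom, and C2 carries a hydrogen. C3, the neighbour of C2, carries an acetyl group. C11, C1 and C9 carry one hydrogen each. The chlorine therefore stands directly on a bridgehead, and the acetyl group stands one atom away from the other bridgehead.

Which bonds change? Two bonds break, C6-C4 and C2-O10. No link appears between atoms that were apart at the start.

What leaves? C4 and O10 depart with the carbonyl oxygen as carbon dioxide, and O10-C4 rises to a double bond. What stays behind? The ring of six carbons, now a benzene ring. C6-C1, C6-C11, C9-C2 and C2-C3 each gain double-bond character. C1-C9 and C11-C3, drawn double in the reactant, are ring bonds of the benzene ring in the product. Walk around that ring and you meet C3, C2, C9, C1, C6 and C11 in turn. The acetyl group is still on C3 and the chlorine is still on C6, with C11 between them. One molecule has become two: a chlorinated aryl ketone and carbon dioxide.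

Counted from the minimum at the reactant end of the path, the energies are electronic, at B3LYP-D3(BJ)/def2-SVP in the gas phase; how far a bond has come is measured by the share made of its change in Wiberg bond order from end to end of the path. 12.7 kcal/mol is the barrier, -58.9 kcal/mol the reaction energy. At the saddle point C6-C4 measures 1.85 Å (bond order 0.54) and C2-O10 measures 1.83 Å (bond order 0.50). The 372 steps of its class, computed alike, have a median of 39% for how far the two breaking bonds have come at the saddle point, and eight of ten lie between 36% and 41%; here it is 40% on the mean: this step lies at the upper edge of that span, within a point of its end. Halved at the median of their reaction energies, -53.4 kcal/mol, these steps show a median of 39% at the saddle points of the more downhill half and of 39% in the other half: within a point of each other: in this class the two halves do not part; this step is of the more downhill half. Three classes computed alike, in the order of their median reaction energies, each with that median and with the median of how far the bonds have come at its saddle points: this step's class, 372 steps: -53.4 kcal/mol, 39%; a [2+2] cycloaddition of a ketene with a carbonyl compound to a beta-lactone, 379 steps: -30.4 kcal/mol, 34%; a loss of carbon dioxide from a 1,3,4-oxathiazol-2-one to a nitrile sulfide, 237 steps: +8.3 kcal/mol, 62%. In 0 of every 100 steps of this step's class the bond that stands in C6-C4's place is further along at the saddle point than the one in C2-O10's, in 83 the other way round; in 17 the two are level or no call can be made; for this step no call can be made. On a next step of this step's class allow for 3 points to either side of the class's median: eight of ten or more of its steps lie within that.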